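`C[Si](C)(C)C[C@@H:8]([C:2](C)=[O:9])[SiH3:4]`

Bonds to make and break: Si4-O9 and Si4-C8, both read off this drawing: `C[Si](C)(C)C[C@@H:8]([C:2](C)=[O:9])[SiH3:4]>>C[Si](C)(C)C/[CH:8]=[C:2](/C)[O:9][SiH3:4]`. As drawn, from left to right, this step is a 1,3-shift of a silyl group from carbon to oxygen.

On the left stands a ketone. Its carbonyl carbon C2 carries a methyl group and a double bond to O9, and its remaining neighbour is C8. C8 is a stereocentre with four different partners: C2, a hydrogen, the silyl group at Si4, and a methylene bearing a trimethylsilyl group. Si4 carries three hydrogens, and C8 is its one partner among the heavy atoms. O9 has C2 as its only partner.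

On the right stands a silyl enol ether. Si4 is bonded to O9, and O9 is bonded to C2, which also carries the methyl group. Si4-O9 is the new bond, and Si4-C8 is gone. C8-C2 rises to a double bond, and C2-O9 drops to a single bond. C8 has three partners on this side: C2, its hydrogen and the methylene. The stereocentre of the ketone is gone with the loss of the silyl group from C8. In its place the drawing gives a double bond of defined geometry, with the methylene on C8 and O9 on C2 cis across it.

Both levels are run on one set of geometries, from B3LYP-D3(BJ)/def2-SVP; reaction energies are differences between the reactant and the product, each at its lowest located minimum; electronic energies in the gas phase are used throughout. This step's reaction energy is -9.0 kcal/mol at B3LYP/def2-SVP and -7.8 kcal/mol at B3LYP-D3(BJ)/def2-SVP, a shift of +1.2 kcal/mol. Over 203 counted steps of this class, the median shift is +1.4 kcal/mol and eight of ten fall between +0.2 kcal/mol and +2.8 kcal/mol; among those counted, this step lies inside that span. For a further step of this class, add 1.4 kcal/mol to its reaction energy at B3LYP/def2-SVP to estimate the one at B3LYP-D3(BJ)/def2-SVP, allowing 1.4 kcal/mol, that span's farthest reach from its median; that margin is on the change of level alone. On this step: -9.0 kcal/mol plus 1.4 kcal/mol gives -7.6 kcal/mol, against -7.8 kcal/mol at B3LYP-D3(BJ)/def2-SVP, a gap of 0.2 kcal/mol, inside the margin.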